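`Fc1ccccc1[C:8](c1ccccc1F)=[O+:2][O-:4].[NH3:7]`

Two ortho-fluorophenyl groups sit on the reacting carbon C8 in `Fc1ccccc1[C:8](c1ccccc1F)=[O+:2][O-:4].[NH3:7]>>Fc1ccccc1[C:8](c1ccccc1F)([O:2][OH:4])[NH2:7]`, and each fluorine stands on the ring position next to the carbon bound to C8. The step drawn here, read from left to right, is an addition of an N-H bond across a carbonyl oxide. The left side holds two separate molecules. One, `[O-:4][O+:2]=[C:8](c1ccccc1F)c1ccccc1F`, is overall neutral and carries two formal charges: C8 is joined by a double bond to O2, which bears the formal positive charge, and O2 is joined by a single bond to the terminal oxygen O4, which bears the formal negative charge. The other, `[NH3:7]`, is ammonia, with N7 as its nitrogen and H7 as the one of its three hydrogens that changes partner. C8 and O4 are the two ends of the three-atom chain through O2. In the drawing, N7 is attached at the carbon end of that chain and H7 at the oxygen end. The right side holds one molecule, `[NH2:7][C:8]([O:2][OH:4])(c1ccccc1F)c1ccccc1F`. Two bonds are new there: C8-N7, which joins the nitrogen to the carbon, and O4-H7, which caps the terminal oxygen with hydrogen. The bond that is gone is N7-H7. C8-O2 drops to a single bond. The formal charges on O2 and O4 are absent from the product as drawn. The amino group and the hydroperoxide group stand on the same carbon, C8, which now has four single bonds. The two reaction energies told here are taken between the separate, relaxed molecules of the two sides, as the product side's energy less the reactant side's; throughout this class two molecules become one; the geometries, the harmonic frequencies and the energies all come from one level, B3LYP-D3(BJ)/def2-SVP in the gas phase; free energies are for ideal gases at 298.15 K, each species at 1 atm; the entropy term of a correction is minus that temperature times the change of entropy, so a loss of entropy gives it a plus sign. This step's reaction energy: -39.7 kcal/mol in electronic energy, -25.1 kcal/mol in free energy; the correction is +14.6 kcal/mol. The entropy term alone comes to +11.8 kcal/mol: the product is one molecule where two moved and turned freely, and that motion is now vibration; the rest of the correction, +2.8 kcal/mol, is zero-point energy and thermal enthalpy. For the 30,148 computed steps of whatever class in which two molecules become one, the largest with 28 non-hydrogen atoms, the corrections have +18.1 kcal/mol as their median, and four in five of them lie from +16.0 kcal/mol to +19.8 kcal/mol; without a class to go by, the rule by the count of molecules gives the estimate: the electronic reaction energy plus 18.1 kcal/mol, with a margin of 2.1 kcal/mol. That count is mostly of cycloadditions, though, and a whole class of any kind can lie outside its margin, often at about 15 kcal/mol. Taken by itself, this class has 41 counted steps with a median correction of +15.8 kcal/mol, and +13.9 kcal/mol to +17.2 kcal/mol holds four in five; this step lies inside that range. For a further step of the class: add 15.8 kcal/mol to its electronic reaction energy to obtain the one in free energy; margin 1.9 kcal/mol (how far that range reaches from its median: at least four in five of the counted steps stay within that margin); the margins told here describe the correction's spread, not the reaction energy's accuracy. For this step the estimate by the count of molecules is -21.6 kcal/mol, the computed value -25.1 kcal/mol: 3.5 kcal/mol away, outside the count's margin of 2.1 kcal/mol. With the class known, -39.7 kcal/mol plus 15.8 kcal/mol comes to -23.9 kcal/mol, which leaves 1.2 kcal/mol to the computed -25.1 kcal/mol, inside the class's margin of 1.9 kcal/mol; of the two the class's rule lands nearer.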